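In the reactant `c1cc([C@@H:1]([C:3]#[CH:5])[O:7][CH:6]=[CH2:4])ccn1`, C1 is a stereocentre that carries a hydrogen, a pyridine ring joined through the ring carbon opposite the nitrogen, an ethynyl group and the oxygen O7 of a vinyl ether. The ethynyl group consists of C3, bonded to C1, and the terminal carbon C5, which bears one hydrogen. O7 links C1 to the vinyl group, whose inner carbon C6 bears one hydrogen and whose outer carbon C4 is a methylene end. The product is `c1cc([CH:1]=[C:3]=[CH:5][CH2:4][CH:6]=[O:7])ccn1`. The step drawn here, read from left to right, is a propargyl Claisen-type [3,3]-sigmatropic rearrangement to an allene.

The chain of reacting atoms runs from C4 through C6, O7, C1 and C3 to C5, and the pyridine nitrogen lies outside it. At the saddle point these reacting atoms form a ring of six atoms. One bond forms and one breaks: C4-C5 forms, joining the methylene end to the terminal alkyne carbon, and O7-C1 breaks, detaching the oxygen from the carbon that bears the pyridine ring. Four further bonds change order. C6-O7 rises to a double bond, and C1-C3 rises to a double bond. C4-C6 drops to a single bond, and C3-C5 drops from a triple to a double bond. The product holds an allene made of C1, C3 and C5, with C3 at its centre. C1 bears the pyridine ring and a hydrogen, C5 bears a hydrogen and the methylene carbon C4, and C6 with O7 is an aldehyde group attached to C4.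

Gas phase, electronic energies, barriers from the reactant at its lowest located minimum; the geometries come from B3LYP-D3(BJ)/def2-SVP. At M06-2X/def2-TZVP this step's barrier is 31.9 kcal/mol, at ωB97M-V/def2-TZVP 30.5 kcal/mol: a move by -1.4 kcal/mol. Among the 112 steps of its class computed alike the median move is -1.2 kcal/mol; between -1.8 kcal/mol and -0.9 kcal/mol lie eight of ten: this step lies inside that span. In eight of ten or more of these steps the class's median, added to the barrier at M06-2X/def2-TZVP, gave the barrier at ωB97M-V/def2-TZVP to within 0.6 kcal/mol: on a next step of the class computed alike allow for that much. This step's own sum, 30.7 kcal/mol, misses its barrier at ωB97M-V/def2-TZVP by 0.2 kcal/mol: within the allowance; without the median added the miss is 1.4 kcal/mol; this step is itself among the 112 steps counted.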